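`O=[C:3]([CH3:2])[CH2:7][C:4]#[N:8]`

Six atoms make up the ring in which the bonds change: H2, C2, C3, C7, C4 and N8. In the reactant `O=[C:3]([CH3:2])[CH2:7][C:4]#[N:8]` five of the ring's links already exist. H2 sits on the methyl carbon C2, C2 is bonded to the carbonyl carbon C3, C3 to the methylene carbon C7, C7 to the cyano carbon C4, and C4 to N8. Only the link between N8 and H2 is missing.

What must happen to reach the products `O=[C:3]=[CH2:2]` and `[NH:8]=[C:4]=[CH2:7]`? N8-H2 forms. C2-H2 breaks. C3-C7 breaks, so the molecule falls into two fragments. C2-C3 rises to a double bond and C7-C4 rises to a double bond, while C4-N8 drops to a double bond. The whole change is `O=[C:3]([CH3:2])[CH2:7][C:4]#[N:8]>>O=[C:3]=[CH2:2].[NH:8]=[C:4]=[CH2:7]`.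

Three questions are open. Does the path hold an intermediate stop? Where on it does the transition state lie? How high is the climb?

Two conventions are needed to follow the atoms and the energy. For the energies, barriers are counted from the minimum at the reactant end of the path; unless something else is named they are given in electronic energy, in the gas phase, at B3LYP-D3(BJ)/def2-SVP. For the bonds, the bond orders are of Wiberg's kind, in the IAO basis.

On the first question the calculation gives a plain statement: the path runs in one stage.

Where do the three bonds that form or break stand on the reactant side of the path? The things to look at are the distance from H2 to N8, the grip of C2 on H2, and the carbon-carbon link between the two future fragments. According to the calculation, at 23% of the stretch of the path in which the bonds change the electronic energy at B3LYP-D3(BJ)/def2-SVP in the gas phase is 31.2 kcal/mol above the minimum at the reactant end of the path, with N8-H2 at 1.95 Å (bond order 0.03), C2-H2 at 1.10 Å (0.90), C3-C7 at 2.03 Å (0.67).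

Where is the top? The calculation finds that the transition state lies at 70% of the stretch of the path in which the bonds change. As for its character, judged by how far the bond changes have come, the transition state is late.

How are the three bonds placed along the stretch? For the carbon-carbon link, C3-C7 is half changed at 53% of the stretch of the path in which the bonds change. For the hydrogen's two partners, C2-H2 is half changed at 69% of that stretch, and N8-H2 is half changed at 70% of that stretch.

What does the molecule look like beyond the top? The hydrogen is again the atom to watch, along with the gap between C3 and C7. The calculation shows that at 75% of the stretch of the path in which the bonds change the electronic energy at B3LYP-D3(BJ)/def2-SVP in the gas phase is 65.5 kcal/mol above the minimum at the reactant end of the path, with N8-H2 at 1.17 Å (bond order 0.59), C2-H2 at 1.58 Å (0.27), C3-C7 at 2.52 Å (0.17).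

How high is the climb? For the path itself the calculation gives a barrier of 66.7 kcal/mol in electronic energy above the minimum at the reactant end of the path at B3LYP-D3(BJ)/def2-SVP in the gas phase. With the energy taken anew on the same geometries, it gives a barrier of 73.4 kcal/mol in electronic energy above the minimum at the reactant end of the path at ωB97M-V/def2-TZVP//B3LYP-D3(BJ)/def2-SVP in the gas phase.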